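Question: for the rearrangement `C[C:2](C[N:3](C)[C:4](=O)O)=[CH2:1]>>C[C@:2]1([CH2:1][C:4](=O)O)C[N:3]1C`, how does the computed barrier of the one saddle point depend on the level at which its energy is evaluated?

Answer. At the saddle point the reacting atoms C1, C2, N3 and C4 form a ring of four atoms, and every bond that changes lies in it. In the reactant `[CH2:1]=[C:2](C)C[N:3](C)[C:4](=O)O` the nitrogen N3 carries a methyl group, the carboxyl carbon C4 and a methylene group that leads to the alkene carbon C2. C2 also bears a methyl group and is doubly bonded to the terminal methylene carbon C1. In the product `C[N:3]1C[C@:2]1(C)[CH2:1][C:4](=O)O` the carboxyl group stands on C1, and N3, C2 and the linking methylene carbon make up a three-membered ring. Reading one drawing against the other gives the changes. N3-C4 breaks. C4-C1 forms, and N3-C2 forms. C2-C1 drops to a single bond. The carboxyl group is thus handed from nitrogen to the end of the alkene in the same step in which nitrogen closes onto the inner alkene carbon.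

The saddle point and the minima on both sides of it were optimised at B3LYP-D3(BJ)/def2-SVP in the gas phase; every other level named below is a single point on those structures. What remains open is how high the climb is, how the two ends of the path stand to each other in energy, and what the other levels make of both. A convention is needed for that: unless something else is named, an energy here is an electronic energy at B3LYP-D3(BJ)/def2-SVP in the gas phase, and a barrier is counted from the minimum at the reactant end of the path.

At the level of the geometries the calculation finds a 71.8 kcal/mol barrier in electronic energy above the minimum at the reactant end of the path at B3LYP-D3(BJ)/def2-SVP in the gas phase. For the ends of the path it returns a reaction energy of 20.3 kcal/mol in electronic energy between the minima at the two ends of the path at B3LYP-D3(BJ)/def2-SVP in the gas phase.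

What does the dispersion term contribute? With the term left out, the result is a 72.2 kcal/mol barrier in electronic energy above the minimum at the reactant end of the path at B3LYP/def2-SVP//B3LYP-D3(BJ)/def2-SVP in the gas phase, beside a reaction energy of 20.1 kcal/mol in electronic energy between the minima at the two ends of the path at B3LYP/def2-SVP//B3LYP-D3(BJ)/def2-SVP in the gas phase. In the comparison, at B3LYP-D3(BJ)/def2-SVP, in electronic energy, the D3(BJ) dispersion term moves the barrier, counted from the minimum at the reactant end of the path, by 0.4 kcal/mol, which counts as about the same.

Next come the two levels with the triple-zeta basis set. One of them yields a 72.4 kcal/mol barrier in electronic energy above the minimum at the reactant end of the path at M06-2X/def2-TZVP//B3LYP-D3(BJ)/def2-SVP in the gas phase, and with it a reaction energy of 16.8 kcal/mol in electronic energy between the minima at the two ends of the path at M06-2X/def2-TZVP//B3LYP-D3(BJ)/def2-SVP in the gas phase. As for the shift, going from B3LYP-D3(BJ)/def2-SVP to M06-2X/def2-TZVP//B3LYP-D3(BJ)/def2-SVP, in electronic energy in the gas phase, moves the barrier, counted from the minimum at the reactant end of the path, by 0.6 kcal/mol, which counts as about the same.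

The other one assigns the step a 70.5 kcal/mol barrier in electronic energy above the minimum at the reactant end of the path at ωB97M-V/def2-TZVP//B3LYP-D3(BJ)/def2-SVP in the gas phase, along with a reaction energy of 17.2 kcal/mol in electronic energy between the minima at the two ends of the path at ωB97M-V/def2-TZVP//B3LYP-D3(BJ)/def2-SVP in the gas phase. Set against the level of the geometries, going from B3LYP-D3(BJ)/def2-SVP to ωB97M-V/def2-TZVP//B3LYP-D3(BJ)/def2-SVP, in electronic energy in the gas phase, lowers the barrier, counted from the minimum at the reactant end of the path, by 1.3 kcal/mol.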